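A: The forecaster could see the drawn structures, the list of bonds that change, and the method. It could see no energy, no distance and no geometry from the calculation. The reactant is `CC/N=C/OC`, and the labelled reaction is `CO/C=[N:6]/[CH2:4][CH3:9]>>COC=[N+:6]=[CH-:4].[CH4:9]`.

B: What do the drawings alone tell us?

A: C4 is the carbon bonded to N6, and it carries both H4 and the methyl carbon C9. C4-H4 breaks, C9-C4 breaks, and C9-H4 forms. Methane leaves, and what remains is `[CH-:4]=[N+:6]=COC`. The reacting atoms C4, H4 and C9 make a ring of three.

B: How did the forecaster get from there to a barrier?

A: The forecaster reasoned that two bonds at C4 would be given up for a single new bond to hydrogen. It thought the nitrogen lone pair and the methoxy group would steady the carbon left behind. The forecaster judged that the product should still be costly, and that the reverse insertion into methane should have a barrier of its own. From these two parts it guessed the height of the climb.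

B: And the look of the transition state?

A: The forecaster expected a late transition state, since it thought the step would be strongly uphill. It pictured H4 bridging C4 and C9 in a triangle, and it expected H4 to stand closer to its new partner than to its old one.

B: Then the geometry. Where does H4 stand in the triangle?

A: The calculation gives lengths of 1.41 Å for C9-H4 and 1.22 Å for C4-H4 and 2.27 Å for C9-C4 at the transition state. Between the two bonds to hydrogen, C9-H4 at the transition state, 1.41 Å, is longer than C4-H4, 1.22 Å. So the guess that H4 would stand closer to its new partner does not hold.

B: How far have the bonds changed? Define your terms.

A: Here by bond order is meant the Wiberg bond order in the IAO basis, by charge the IAO charge, at B3LYP-D3(BJ)/def2-SVP. By that count, C9-C4 stands at 53% of its change in bond order at the transition state, and C9-H4 stands at 36% of its change in bond order. Over all of them, the three forming and breaking bonds have made 42% of their change in bond order on average.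

B: Does the path show any break in it?

A: According to the calculation, the path runs in one stage, and the saddle point has a single imaginary frequency of 1245i cm-1.

B: Now the energy. State the convention.

A: For what comes next, unless something else is named, an energy here is an electronic energy at ωB97M-V/def2-TZVP on geometries from B3LYP-D3(BJ)/def2-SVP in the gas phase, and a barrier is counted from the minimum at the reactant end of the path. The calculation gives a barrier of 87.7 kcal/mol in electronic energy above the minimum at the reactant end of the path at ωB97M-V/def2-TZVP//B3LYP-D3(BJ)/def2-SVP in the gas phase.

B: Take the guesses one at a time. The height?

A: On the climb, the blind forecast of 82.0 kcal/mol for the barrier in electronic energy above the minimum at the reactant end of the path at ωB97M-V/def2-TZVP//B3LYP-D3(BJ)/def2-SVP in the gas phase came out 5.7 kcal/mol too low.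

B: The position along the path?

A: On that point, the blind forecast that the transition state would be late does not hold: this is a central transition state.

B: The new bond to hydrogen?

A: For that distance, the blind forecast of 1.30 Å for C9-H4 at the transition state came out 0.11 Å too short, which counts as a hit.

B: And the old one?

A: For the bond being given up, the forecast of 1.47 Å for C4-H4 came out 0.25 Å too long.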